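Start with the groups, as you find them on the drawing: `C[C:7]([CH:5]=[CH2:2])=[CH2:1].CC[C:6]#[C:4]C(=O)C(F)(F)F>>CC[C:6]1=[C:4](C(=O)C(F)(F)F)[CH2:2][CH:5]=[C:7](C)[CH2:1]1`. What sits on the alkyne? C6 carries an ethyl group, and C4 carries the carbonyl carbon of a trifluoromethyl ketone, with the trifluoromethyl group on the far side of that carbonyl carbon. And what sits on the other molecule, `[CH2:2]=[CH:5][C:7](=[CH2:1])C`? Its chain of four carbons runs C1, C7, C5, C2. C1 and C2 are the methylene ends, C7, next to C1, bears a methyl group, and C5, next to C2, bears one hydrogen.

As drawn, from left to right, this step is a Diels-Alder reaction with an alkyne as the dienophile. Turning an acyl group about its bond to the alkyne carbon can give more than one saddle point, and only one of them is given here, so its barrier is not shown to be the lowest; a check of eight reactions of amide, aldehyde, trifluoromethyl ketone and diester alkynes (b3lyp-d3bj with def2-svp, up to five starts each) found two to four, the two lowest about the same in height on six, close on two.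

Now walk across to the right-hand side. Which bonds are new there? Two: C2-C4 forms and C1-C6 forms, each joining a methylene end of the diene to a carbon of the alkyne. You can see how the partners are paired: the ketone-bearing C4 meets the end next to C5, and the ethyl-bearing C6 meets the end next to the methyl-bearing C7. Which bonds are gone? No pair of atoms comes apart, but the multiple bonds shift: C2-C5 drops to a single bond, C7-C1 drops to a single bond, C4-C6 drops from a triple to a double bond, and C5-C7 rises to a double bond. What do you hold at the end, then, in `CC[C:6]1=[C:4](C(=O)C(F)(F)F)[CH2:2][CH:5]=[C:7](C)[CH2:1]1`? One ring of six carbons, in which the methylene carbons C1 and C2 each stand between the two double bonds.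

The two levels differ in how the energy is computed, not in the structures: the geometries are those of B3LYP-D3(BJ)/def2-SVP; the comparison is of electronic energies in the gas phase; by reaction energy is meant the difference between the separate, relaxed molecules of the two sides. The reaction energy of this step is -60.9 kcal/mol at M06-2X/def2-TZVP, -63.7 kcal/mol at ωB97M-V/def2-TZVP; the shift is -2.8 kcal/mol. Among the 393 steps counted for this class, the shift has a median of -3.6 kcal/mol, eight of ten from -4.7 kcal/mol to -2.4 kcal/mol; among those counted, this step lies inside that span. For a further step in this class, the class's rule gives that step's reaction energy at ωB97M-V/def2-TZVP as the one at M06-2X/def2-TZVP less 3.6 kcal/mol; 1.2 kcal/mol is the margin, that span's farthest reach from its median; the margin is on the shift between the two levels alone, not on how accurate either level is. For this step the rule yields -60.9 kcal/mol less 3.6 kcal/mol, that is -64.5 kcal/mol; the value computed at ωB97M-V/def2-TZVP is -63.7 kcal/mol, 0.8 kcal/mol away, inside the margin; if the 3.6 kcal/mol is left out, the gap comes to 2.8 kcal/mol.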